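`C[N+:9](C)([O-:8])[CH2:4][CH:5]1CCCC1`

Start with the bonds. H5-O8 forms. H5-C5 breaks. C4-N9 breaks. C5-C4 rises to a double bond. That is the whole bookkeeping, and I commit to it.

Now the structure that has to do this. The reactant is `C[N+:9](C)([O-:8])[CH2:4][CH:5]1CCCC1`. N9 carries a formal positive charge and two methyl groups. O8 sits on N9 with a formal negative charge. C4 is the methylene group that links N9 to C5. C5 is a member of a five-membered carbon ring and holds H5. So O8, N9, C4, C5 and H5 form one continuous chain of atoms within a single molecule. The oxygen end takes up the hydrogen end. No second molecule is needed.

What comes out? N9 keeps O8 and its two methyl groups, and O8 now holds the former H5: this is `C[N:9](C)[OH:8]`. The carbon part keeps its ring and has a methylene end outside it: this is `C1CC[C:5](=[CH2:4])C1`. One molecule goes in, two come out. The formal charges on N9 and O8 are gone in the products as drawn.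

The saddle point and the minima on both sides were optimised at B3LYP-D3(BJ)/def2-SVP in the gas phase. Every other level is a single point on those same structures. Before any energy I fix the convention: unless something else is named, an energy here is an electronic energy at B3LYP-D3(BJ)/def2-SVP in the gas phase, and a barrier is counted from the reactant at its lowest located minimum.

My questions are these. How high is the barrier? How does the number differ when the level changes? Which way does each change go, and by how much?

I take the shifts one at a time. I stay with the same functional and change the basis set: in electronic energy in the gas phase, the change from B3LYP-D3(BJ)/def2-SVP to B3LYP-D3(BJ)/def2-TZVP//B3LYP-D3(BJ)/def2-SVP raises the barrier, counted from the reactant at its lowest located minimum, by 3.6 kcal/mol.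

Next level, taken again from the geometry's own level: in electronic energy in the gas phase, the change from B3LYP-D3(BJ)/def2-SVP to PBE0-D3(BJ)/def2-TZVP//B3LYP-D3(BJ)/def2-SVP raises the barrier, counted from the reactant at its lowest located minimum, by 4.8 kcal/mol.

One level is left, again counted from the geometry's own level: in electronic energy in the gas phase, the change from B3LYP-D3(BJ)/def2-SVP to M06-2X/6-31G(d)//B3LYP-D3(BJ)/def2-SVP raises the barrier, counted from the reactant at its lowest located minimum, by 9.5 kcal/mol.

Now the barriers themselves, in the same order. For the geometry's own level the calculation gives a barrier of 19.1 kcal/mol in electronic energy above the reactant at its lowest located minimum at B3LYP-D3(BJ)/def2-SVP in the gas phase.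

The first single point yields a barrier of 22.7 kcal/mol in electronic energy above the reactant at its lowest located minimum at B3LYP-D3(BJ)/def2-TZVP//B3LYP-D3(BJ)/def2-SVP in the gas phase.

The second single point comes out as a barrier of 23.8 kcal/mol in electronic energy above the reactant at its lowest located minimum at PBE0-D3(BJ)/def2-TZVP//B3LYP-D3(BJ)/def2-SVP in the gas phase.

The third single point has a barrier of 28.6 kcal/mol in electronic energy above the reactant at its lowest located minimum at M06-2X/6-31G(d)//B3LYP-D3(BJ)/def2-SVP in the gas phase.

The reaction energies get their own turn. How do the two product molecules stand against the reactant? At the geometry's own level I find a reaction energy in electronic energy between the separate, relaxed molecules of the two sides at B3LYP-D3(BJ)/def2-SVP in the gas phase that comes to 3.4 kcal/mol.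

Same functional, other basis set, and the computed result is a reaction energy in electronic energy between the separate, relaxed molecules of the two sides at B3LYP-D3(BJ)/def2-TZVP//B3LYP-D3(BJ)/def2-SVP in the gas phase that comes to 1.4 kcal/mol.

Then comes a reaction energy in electronic energy between the separate, relaxed molecules of the two sides at PBE0-D3(BJ)/def2-TZVP//B3LYP-D3(BJ)/def2-SVP in the gas phase that comes to 5.9 kcal/mol.

The remaining entry is a reaction energy in electronic energy between the separate, relaxed molecules of the two sides at M06-2X/6-31G(d)//B3LYP-D3(BJ)/def2-SVP in the gas phase that comes to 8.2 kcal/mol.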